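`C1COC([C:1](C2OCCO2)=[CH:7][CH2:9][N:4]=[N+:2]=[N-:6])O1>>C1COC([C:1](C2OCCO2)([N:6]=[N+:2]=[N-:4])[CH:7]=[CH2:9])O1`

`N#C[C:1](C#N)=[CH:7][CH2:9][N:4]=[N+:2]=[N-:6]>>N#C[C:1](C#N)([CH:7]=[CH2:9])[N:6]=[N+:2]=[N-:4]`

The two reactions shown share their class: either one, taken from left to right as drawn, is a [3,3]-sigmatropic shift of an allylic azide (Winstein rearrangement).

Single change between the two structures: the pair of groups on C1. The 1,3-dioxolan-2-yl member carries two 1,3-dioxolan-2-yl groups there, each bonded through the ring carbon that stands between its two oxygens; the cyano member carries two cyano groups, each bonded through its carbon.

Left-hand side, in each member: an alkene with a double bond between C1 and C7, and C7 bonded to the methylene carbon C9. C9 holds the azide through N4, N2 is the central nitrogen and N6 the terminal one. Right-hand side, in each member: C1 holds the azide through N6, N4 is now the terminal nitrogen, and C7 and C9 make up a vinyl group with C9 as its methylene end.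

N6-C1 is the new bond on the right-hand side, and N4-C9 is gone. C9-C7 rises to a double bond, and C7-C1 drops to a single bond.

Where the changed group sits: on each side, both copies stand on C1 itself, an atom whose bonds change. Each attaching carbon is one bond from C1 and two bonds from C7. On the right-hand side it is also two bonds from N6. The ring oxygens and the cyano nitrogens stand further off.

Only the medium changes; the reaction energies stay electronic and at B3LYP-D3(BJ)/def2-SVP; reactants and products keep their gas-phase structures, and the solvent model is applied to these in a single-point calculation; both reaction energies are defined alike: the difference between the reactant and the product, each at its lowest located minimum, with the left-hand side subtracted; two reaction energies within 1.0 kcal/mol of each other are too close to call; otherwise the more negative one is named as the lower.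

The 1,3-dioxolan-2-yl member's reaction energy in the gas phase amounts to -1.1 kcal/mol, the cyano member's to 14.6 kcal/mol: a difference of 15.7 kcal/mol, and the 1,3-dioxolan-2-yl member lies lower.

In a conductor-like polarizable continuum model of toluene the 1,3-dioxolan-2-yl member shows a reaction energy of -1.2 kcal/mol, the cyano member one of 16.2 kcal/mol; the 1,3-dioxolan-2-yl member's reaction energy is the lower of the two, by 17.4 kcal/mol.

The cyano member's reaction energy less the 1,3-dioxolan-2-yl member's equals the energy of an exchange on paper, in which the cyano member's reaction runs forwards and the 1,3-dioxolan-2-yl member's backwards.

As the medium changes, the 1,3-dioxolan-2-yl member's reaction energy shifts by -0.1 kcal/mol, the cyano member's by +1.6 kcal/mol: the difference goes from +15.7 kcal/mol to +17.4 kcal/mol, a change of 1.7 kcal/mol.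

Within the class (71 counted pairs from 50 reactions), a reaction energy shifts by 0.4 kcal/mol in the median, a difference by 0.4 kcal/mol (sizes only); eight in ten differences change by 0.8 kcal/mol at most; 51 pairs can be ranked in the gas phase, and in the conductor-like model of toluene the ranking is unchanged in 49, reversed in none and lost, as too close, in 2; this pair is part of that count.

If a further pair from the class is to be judged, carry the difference in the gas phase over unchanged; eight times out of ten the difference in the conductor-like model of toluene lies within 0.8 kcal/mol of that; of the 51 ranked pairs the ranking survives in 49; here the difference is no steadier than a single reaction energy, whose median shift is 0.4 kcal/mol against 0.4 kcal/mol; the 0.8 kcal/mol reflects how the differences scatter, not how accurate the continuum model is.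

Carried over unchanged, this pair's difference would be off by 1.7 kcal/mol, outside the 0.8 kcal/mol allowed; and the 1,3-dioxolan-2-yl member keeps the lower reaction energy from the gas phase to the conductor-like model of toluene.

How often such an estimate holds was counted on some computed cases of the class; for further cases it may hold less often.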